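`c1(C#N)c2ncc(nc2n([C@H](C)c2c(cc(Cl)cc2)Cl)n1)N1C[CH:3]([C@@H:4]2[CH2:2][N:5]([CH2:8]c3[nH]cnc3)[CH2:7][CH2:1][CH2:6]2)C1`

The ring C4-C2-N5-C7-C1-C6 is the part that moves, and that is the short answer to your question. Here is the whole molecule: `c1(C#N)c2ncc(nc2n([C@H](C)c2c(cc(Cl)cc2)Cl)n1)N1C[CH:3]([C@@H:4]2[CH2:2][N:5]([CH2:8]c3[nH]cnc3)[CH2:7][CH2:1][CH2:6]2)C1`. Follow the ring around from C4: first C2, then N5, then C7, C1 and C6, and back to C4. It holds a single nitrogen, N5, and all its other members are carbons. C4 carries C3, a member of an azetidine ring whose nitrogen leads to a fused aromatic core bearing a nitrile and a chlorinated phenylethyl group. N5 carries C8, a methylene joined to an imidazole. C2 lies between these substituted atoms, and C1, C2, C6 and C7 carry only hydrogens.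

The motion is a piperidine ring moving out of its chair. Every bond stays in place throughout, and start and end are drawn alike. A neural network potential named OrbMol v2 gave both energies and geometries.

The drawing leaves several things open. How do the azetidine on C4 and the imidazole arm on N5 stand at the start? Where does the ring go from there? Does N5 change its shape along the way? How deep is the ring's pucker at each point? What does the trip cost?

Take the groups first. In the chair, C3 on C4 is equatorial and C8 on N5 is equatorial. The ring starts as a chair and ends as a twist-boat. The sum of the three bond angles at N5 goes from about 340° in the chair to 336° at the top of the barrier and to about 340° in the twist-boat. In the chair the ring's puckering amplitude is 0.59 Å, at the top of the barrier 0.63 Å, in the twist-boat 0.80 Å.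

The potential was trained to match ωB97M-V in def2-TZVPD. That leaves the last open question, the energies. Numbers mean gas-phase electronic energy, measured from the first minimum. The ring climbs an 8.2 kcal/mol barrier. One initial conformer stands behind the barrier. The second minimum sits 4.9 kcal/mol above the first. From there the ring faces a return barrier of 3.3 kcal/mol. Other ways out of this chair, and the other chair, were not computed.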